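`O=[C:2]=[C:1](Cl)Cl.CC(C)(C)[C:5]#[CH:7]`

What happens to the barrier of this ketene ring closure when the group on C5 of the alkyne is changed from tert-butyl to chloro?

Let us start with the drawing: `O=[C:2]=[C:1](Cl)Cl.CC(C)(C)[C:5]#[CH:7]>>CC(C)(C)[C:5]1=[CH:7][C:1](Cl)(Cl)[C:2]1=O`. The ketene `O=[C:2]=[C:1](Cl)Cl` carries two chlorines on C1, and C2 holds the oxygen. The alkyne `[CH:7]#[C:5]C(C)(C)C` has its tert-butyl group on C5 and a hydrogen on C7; the other member uses `[CH:7]#[C:5]Cl`, with a chlorine on C5. The group that varies sits directly on a reacting atom. C2-C5 forms, C1-C7 forms, and a four-membered ring closes.

From these structures one would expect the ketene to act as the electrophile and the alkyne to supply the electrons. The forecaster reasoned that a tert-butyl group should push density into the triple bond. It reasoned that a chlorine would leave the alkyne a weaker nucleophile. The forecaster judged that the size of the tert-butyl group should cost something at C5, though that cost should weigh less than the electronic gain. The forecaster concluded that the tert-butyl member would have the lower barrier by a gap that it guessed in advance.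

What follows is electronic energy at ωB97M-V/def2-TZVP on geometries from B3LYP-D3(BJ)/def2-SVP in the gas phase wherever nothing else is named, with each barrier counted from the separated molecules. On the order of the two barriers, the blind forecast that the tert-butyl member would have the lower barrier holds: the barrier in electronic energy above the separated molecules at ωB97M-V/def2-TZVP//B3LYP-D3(BJ)/def2-SVP in the gas phase for the tert-butyl member, 17.2 kcal/mol, is lower than that for the chloro member, 23.0 kcal/mol. As for the size of the gap, the blind forecast of 3.0 kcal/mol for the gap by which the tert-butyl member would lie below the other, both barriers taken in electronic energy above the separated molecules at ωB97M-V/def2-TZVP//B3LYP-D3(BJ)/def2-SVP in the gas phase, came out 2.8 kcal/mol too small. Set the two members side by side and the barrier in electronic energy above the separated molecules at ωB97M-V/def2-TZVP//B3LYP-D3(BJ)/def2-SVP in the gas phase of the tert-butyl member lies 5.8 kcal/mol below that of the chloro member.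

Now look inside each transition state. By bond order is meant the Wiberg bond order in the IAO basis, by charge the IAO charge, at B3LYP-D3(BJ)/def2-SVP. The group stands on C5, and C5 is bonding to C2. The bonds to ask about next are C2-C5, then C1-C7. At the transition state of the chloro member, C2-C5 is further along than C1-C7. Turning to the other member, at the transition state of the tert-butyl member, C1-C7 is less advanced than C2-C5.

What about the atom that carries the group? The charge on C5 at the transition state of the chloro member, -0.05 e, is more negative than that at the transition state of the tert-butyl member, 0.03 e.

How far have the two forming bonds come overall? The mean share of their change in bond order that the two forming bonds have made at the transition state of the tert-butyl member, 36%, is larger than that at the transition state of the chloro member, 29%, and the transition state is early in both members. For the remaining features, the two members are about the same in the charge on C1, the charge on C2, the charge on C7 and the synchronicity, all at the transition state.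

Turning to the products, `CC(C)(C)C1=CC(Cl)(Cl)C1=O` and `O=C1C(Cl)=CC1(Cl)Cl`, the reaction energy in electronic energy between the separate, relaxed molecules of the two sides at ωB97M-V/def2-TZVP//B3LYP-D3(BJ)/def2-SVP in the gas phase for the tert-butyl member, -56.8 kcal/mol, is higher than that for the chloro member, -59.9 kcal/mol.

Back to the barriers for a final pair: the barrier in electronic energy above the separated molecules at B3LYP-D3(BJ)/def2-SVP in the gas phase for the tert-butyl member, 9.6 kcal/mol, is lower than that for the chloro member, 16.8 kcal/mol.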